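Notes to self on this one. Start with the left side of `CO[C@H:1]1[C:5](=O)[CH:8]=[C:4]1C[Si](C)(C)C>>CO/[CH:1]=[C:4](\C[Si](C)(C)C)[CH:8]=[C:5]=O`: a four-membered ring made of C1, C5, C8 and C4. C1 is the one saturated ring carbon; it carries a methoxy group and a hydrogen, and it is a stereocentre as drawn. One neighbour of C1 is C5, the carbonyl carbon. The other is C4, which carries a trimethylsilylmethyl group, with the silicon one carbon removed from the ring. C4 is double-bonded to C8, and C8 bears one hydrogen.

Now the right side. The ring is gone, and the same four carbons form an open chain in the order C1, C4, C8, C5. The methoxy group stays on C1, the silicon group stays on C4, and the oxygen on C5 now ends a ketene. Nothing leaves and nothing adds, so the two sides are isomers.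

Walk the electrons along the ring. C1-C5 breaks, and its pair moves into C4-C1, which rises to a double bond. The pair of the drawn ring double bond moves into C5-C8, which rises to a double bond, so C8-C4 drops to a single bond. One bond breaks and none forms between new partners; everything else is a change of order between atoms already joined. The stereocentre at C1 is lost, and the drawn product has the methoxy oxygen trans to C8 across C4-C1.

How high is the barrier to this opening, and how far does it differ from one setting to the next?

No structure was relaxed in a solvent: each number there rests on single points at the gas-phase geometries and is set against the gas phase; energies are electronic, at B3LYP-D3(BJ)/def2-SVP, the barrier counted from the minimum at the reactant end of the path; 0.5 kcal/mol or less counts as about the same.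

One saddle point links the closed ring to the open ketene.

In the calculation this ring opening has a barrier of 22.8 kcal/mol in the gas phase.

With the conductor-like model, acetonitrile raises the barrier by 0.7 kcal/mol; toluene raises it by 0.3 kcal/mol: the second counts as about the same as in the gas phase.

With SMD, acetonitrile raises the barrier by 0.8 kcal/mol; toluene raises it by 0.6 kcal/mol.

Which of the two continuum models is used, the conductor-like one or SMD, moves the barrier by no more than 0.5 kcal/mol for either solvent.

Charges are IAO charges.

The labelled atoms are the ring carbons C1, C5, C8 and C4 of the reactant: C1-C5 breaks, C5-C8 and C4-C1 rise to double bonds, and C8-C4 drops to a single bond.

The labelled atoms bear about as much charge, whatever its sign, at the transition state as at the reactant end of the path.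

In every 100 steps computed alike whose labelled atoms bear about as much charge, signs aside, at the transition state, acetonitrile in the conductor-like model lowers the barrier in 51, raises it in 16 and leaves it about the same in 33: this step belongs to the 16 with the higher barrier; in SMD acetonitrile raises this step's barrier.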